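Student: When this aldehyde meets this sulfur-bearing alkene, which bonds change, and how high is the climb?

Tutor: Start with what sits on the reacting atoms in `C/[CH:6]=[CH:5]/[CH:2]=[O:8].CS[C:7](C)=[CH2:4]>>CS[C@@:7]1(C)[O:8][CH:2]=[CH:5][C@H:6](C)[CH2:4]1`. In the aldehyde, C6 carries a methyl group, and the chain runs on through C5 and C2 to the carbonyl oxygen O8. In the alkene, C7 carries a methyl group and a methylthio group, while C4 is a methylene end. Two bonds form, C6-C4 and O8-C7. The product contains a ring of six atoms, one of them oxygen. As drawn, C5-C2 rises to a double bond, and C6-C5, C2-O8 and C4-C7 each drop to a single bond. The step drawn here, read from left to right, is a hetero-Diels-Alder reaction of a heterodiene with an alkene.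

Now, what could one foresee from the drawing alone? The forecaster reasoned that the sulfur on C7 would push electrons towards C4. It reasoned that C6 would be the electrophilic end of the chain, with the electrons passing on towards O8. The forecaster expected C6-C4 to change ahead of O8-C7, because O8 and C7 would become reactive only as charge built up. The forecaster pictured a zwitterion-like saddle and a ring closing only afterwards, a course in two stages. The forecaster judged the transition state central because C6-C4 would be formed at the saddle and O8-C7 would still be open. The forecaster guessed a height for the barrier as well.

Let us turn to the calculation: here the level is B3LYP-D3(BJ)/def2-SVP in the gas phase, energies are told in electronic energy and a barrier is measured from the complex of the two partners, save where something else is named. The transition state computed for this step is the endo one. Endo and exo go by the alkene's methyl group here, and not by its thioether group. The bond orders are of Wiberg's kind, in the IAO basis and the charges are IAO charges.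

Keep your eye on C6-C4 and O8-C7 on the climb: 25% of the way along the stretch of the path in which the bonds change, the electronic energy at B3LYP-D3(BJ)/def2-SVP in the gas phase lies 18.6 kcal/mol above the complex of the two partners; C6-C4 measures 2.05 Å (bond order 0.39), O8-C7 measures 2.78 Å (0.07).

Where does the transition state lie? The transition state comes at 32% of the stretch of the path in which the bonds change. The blind forecast that the transition state would be central does not hold: the two forming bonds have made 33% of their change in bond order at the transition state, on average: by that measure (under 40% early, over 60% late) it is early; where it lies on the way, in per cent of the stretch, is another measure.

How high is that saddle? The climb comes out as a barrier that comes to 23.7 kcal/mol in electronic energy above the complex of the two partners at ωB97M-V/def2-TZVP//B3LYP-D3(BJ)/def2-SVP in the gas phase. The path itself has a barrier that comes to 19.8 kcal/mol in electronic energy above the complex of the two partners at B3LYP-D3(BJ)/def2-SVP in the gas phase. The blind forecast of 17.0 kcal/mol for the barrier in electronic energy above the complex of the two partners at B3LYP-D3(BJ)/def2-SVP in the gas phase proved 2.8 kcal/mol too low.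

Do C6-C4 and O8-C7 change together or one after the other? The blind forecast that C6-C4 would change before O8-C7 along the path holds: along the path O8-C7 lags behind C6-C4. As for the shape of the whole course, the forecast that the path would run in two stages does not hold: the path has a single stage.

Past the saddle, O8-C7 is the bond to watch: 75% of the way along the stretch of the path in which the bonds change, the electronic energy at B3LYP-D3(BJ)/def2-SVP in the gas phase lies 8.8 kcal/mol above the complex of the two partners; C6-C4 measures 1.57 Å (bond order 0.92), O8-C7 measures 2.01 Å (0.50). At 75% of that stretch the path is not yet at its end: the energy there lies 31.6 kcal/mol above the minimum at the product end of the path. For the step, the calculation gives a -22.8 kcal/mol reaction energy in electronic energy between the minima at the two ends of the path at B3LYP-D3(BJ)/def2-SVP in the gas phase.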